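`CO[c:1]1o[cH:8][cH:9][cH:4]1.NC(=O)[CH:7]=[CH2:5]`

Six atoms carry every change of this step: C1, C4, C9 and C8 of the furan `CO[c:1]1[cH:4][cH:9][cH:8]o1`, and C7 and C5 of the acrylamide `[CH2:5]=[CH:7]C(N)=O`. At the saddle point they form a ring of six atoms, in the exo arrangement, with the amide carbonyl group s-cis to the C5-C7 double bond.

What happens to the bonds within this set of atoms? C1-C5 forms and C8-C7 forms. C1-C4 drops to a single bond, C9-C8 drops to a single bond, and C5-C7 drops to a single bond, while C4-C9 rises to a double bond. The labelled equation is `CO[c:1]1o[cH:8][cH:9][cH:4]1.NC(=O)[CH:7]=[CH2:5]>>CO[C@@:1]12O[C@@H:8]([CH:9]=[CH:4]1)[C@H:7](C(N)=O)[CH2:5]2`. C1 bears the methoxy group and C7 the amide group, and the ring oxygen of the furan joins C1 and C8 as a bridge in the product `CO[C@]12C=C[C@H](O1)[C@H](C(N)=O)C2`.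

Where do the structures come from? The saddle point and the minima on both sides were optimised at B3LYP-D3(BJ)/def2-SVP in the gas phase. Every other level named below is a single point on those structures.

What convention do the energies follow? The answer is short: unless something else is named, an energy here is an electronic energy at B3LYP-D3(BJ)/def2-SVP in the gas phase, and a barrier is counted from the separated molecules.

How much does the barrier of this one saddle point depend on the level that evaluates it? Four other levels were applied, and each change is taken from the level of the geometries.

What comes of keeping the basis set and exchanging the functional? The calculation finds that in electronic energy in the gas phase, the change from B3LYP-D3(BJ)/def2-SVP to PBE0-D3(BJ)/def2-SVP//B3LYP-D3(BJ)/def2-SVP lowers the barrier, counted from the separated molecules, by 3.9 kcal/mol.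

What of the next level? Here, in electronic energy in the gas phase, the change from B3LYP-D3(BJ)/def2-SVP to ωB97M-V/def2-TZVP//B3LYP-D3(BJ)/def2-SVP raises the barrier, counted from the separated molecules, by 3.7 kcal/mol.

Two levels remain that share a functional and differ in basis set. For one of them, in electronic energy in the gas phase, the change from B3LYP-D3(BJ)/def2-SVP to ωB97X-D/6-311+G(d,p)//B3LYP-D3(BJ)/def2-SVP raises the barrier, counted from the separated molecules, by 4.4 kcal/mol. For its companion, in electronic energy in the gas phase, the change from B3LYP-D3(BJ)/def2-SVP to ωB97X-D/def2-TZVP//B3LYP-D3(BJ)/def2-SVP raises the barrier, counted from the separated molecules, by 6.6 kcal/mol.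

How high, then, is the barrier itself at each level? In the same sequence, keeping the structures of the saddle point and of the minima on both sides as B3LYP-D3(BJ)/def2-SVP gave them, the barrier in electronic energy above the separated molecules in the gas phase is 14.0 kcal/mol at B3LYP-D3(BJ)/def2-SVP, 10.1 kcal/mol at PBE0-D3(BJ)/def2-SVP, 17.7 kcal/mol at ωB97M-V/def2-TZVP, 18.4 kcal/mol at ωB97X-D/6-311+G(d,p) and 20.6 kcal/mol at ωB97X-D/def2-TZVP.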